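Which groups sit on the reacting atoms of `CCC[S:2][O:5][CH2:1][C:6]#[CH:9]>>CCC[S@:2]([CH:9]=[C:6]=[CH2:1])=[O:5]`?

The step drawn here, read from left to right, is a [2,3]-sigmatropic rearrangement of a propargylic sulfenate to an allenyl sulfoxide.

What is the molecule on the left? It is `[CH:9]#[C:6][CH2:1][O:5][S:2]CCC`. A propyl chain sits on S2, and S2 is bonded to O5. O5 carries the methylene carbon C1, C1 is joined to C6, and C6 is triple-bonded to C9, the alkyne end, which bears one hydrogen.

What is the molecule on the right? It is `[CH2:1]=[C:6]=[CH:9][S@:2](=[O:5])CCC`. S2 bears the propyl chain, O5 and C9, and is drawn with a defined configuration. The three carbons C9, C6 and C1 make up the allene, with C1 as its methylene end.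

Which bonds change? C9-S2 is the new bond, and C1-O5 is lost. O5-S2 rises to a double bond, C6-C1 rises to a double bond, and C9-C6 drops from a triple to a double bond.

Electronic energies in the gas phase are used throughout; reaction energies are differences between the reactant and the product, each at its lowest located minimum; the geometries come from B3LYP-D3(BJ)/def2-SVP and stay the same at both levels. The reaction energy of this step is 4.7 kcal/mol at B3LYP-D3(BJ)/def2-SVP, -4.8 kcal/mol at ωB97M-V/def2-TZVP; that is a shift of -9.5 kcal/mol; the reaction energy's sign turns between the two levels. Among the 89 steps counted for this class, the median shift is -7.8 kcal/mol and eight of ten fall between -9.2 kcal/mol and -6.7 kcal/mol; this step, one of those counted, lies under that span. With a further step of this class in hand, the reaction energy at ωB97M-V/def2-TZVP is estimated as the one at B3LYP-D3(BJ)/def2-SVP less 7.8 kcal/mol, with a margin of 1.4 kcal/mol, that span's farthest reach from its median; that margin is on the change of level alone. For this step the rule yields 4.7 kcal/mol less 7.8 kcal/mol, that is -3.1 kcal/mol; at ωB97M-V/def2-TZVP the calculation gives -4.8 kcal/mol, a gap of 1.7 kcal/mol, outside the margin.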